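Let us put the starting material on the board, `[H]/N=C/[c:4]1o[n:7][c:9](N)[cH:1]1`, and read what sits where. It is a five-membered ring holding an oxygen and, next to it, the nitrogen N7. C4 is bonded to the ring oxygen and carries the imine side chain, a carbon doubly bonded to a nitrogen that bears one hydrogen. C9 is bonded to N7 and carries the amino group. Between C4 and C9 stands C1, the only ring atom with a hydrogen.

Now the product, `[H]/N=C/[C:4]12O[N:7]1[C:9](N)=[CH:1]2`. One new bond is drawn, C4-N7, which forms across the ring. C4 and N7 are both already bonded to the ring oxygen, so a three-membered ring of carbon, oxygen and nitrogen closes. On the other side C4, C1, C9 and N7 make a four-membered ring, and the two rings share the new bond. The side chain on C4 and the amino group on C9 are drawn as they were. In the product the double bond lies between C9 and C1, and C4 has four single bonds.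

The saddle point and the minima on both sides of it were optimised at B3LYP-D3(BJ)/def2-SVP, and every other level we look at is a single point on those structures. So we have two questions for the board. How high is the climb to the saddle point, and what number does each level attach to it? Before any number, the convention: energies are given in electronic energy at B3LYP-D3(BJ)/def2-SVP in the gas phase, unless something else is named, and a barrier is counted from the minimum at the reactant end of the path.

We start with the geometry's own level, where the calculation finds a barrier of 93.0 kcal/mol in electronic energy above the minimum at the reactant end of the path at B3LYP-D3(BJ)/def2-SVP in the gas phase. With the dispersion term left out, we get a barrier of 92.7 kcal/mol in electronic energy above the minimum at the reactant end of the path at B3LYP/def2-SVP//B3LYP-D3(BJ)/def2-SVP in the gas phase. Next in our list comes a barrier of 90.8 kcal/mol in electronic energy above the minimum at the reactant end of the path at M06-2X/def2-TZVP//B3LYP-D3(BJ)/def2-SVP in the gas phase. The fourth entry is a barrier of 89.7 kcal/mol in electronic energy above the minimum at the reactant end of the path at ωB97M-V/def2-TZVP//B3LYP-D3(BJ)/def2-SVP in the gas phase.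

What about the two ends of the path? The bicyclic product is reached with a 72.5 kcal/mol reaction energy in electronic energy between the minima at the two ends of the path at B3LYP-D3(BJ)/def2-SVP in the gas phase. Beside it we write a 72.1 kcal/mol reaction energy in electronic energy between the minima at the two ends of the path at B3LYP/def2-SVP//B3LYP-D3(BJ)/def2-SVP in the gas phase. Then we have a 66.8 kcal/mol reaction energy in electronic energy between the minima at the two ends of the path at M06-2X/def2-TZVP//B3LYP-D3(BJ)/def2-SVP in the gas phase, and for the fourth level a 66.8 kcal/mol reaction energy in electronic energy between the minima at the two ends of the path at ωB97M-V/def2-TZVP//B3LYP-D3(BJ)/def2-SVP in the gas phase.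

Now the shifts of the barrier against the geometry's own level, in the same order. As for dispersion, at B3LYP-D3(BJ)/def2-SVP, in electronic energy, the D3(BJ) dispersion term moves the barrier, counted from the minimum at the reactant end of the path, by 0.4 kcal/mol, which counts as about the same. Set against B3LYP-D3(BJ)/def2-SVP, M06-2X/def2-TZVP//B3LYP-D3(BJ)/def2-SVP lowers the barrier, counted from the minimum at the reactant end of the path, by 2.2 kcal/mol, both in electronic energy in the gas phase. Set against B3LYP-D3(BJ)/def2-SVP, ωB97M-V/def2-TZVP//B3LYP-D3(BJ)/def2-SVP lowers the barrier, counted from the minimum at the reactant end of the path, by 3.3 kcal/mol, both in electronic energy in the gas phase.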